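A: Start with what stands on the reacting atoms of `[CH2:7]=[CH:9][C@H:2](c1ccc(Br)cc1)[N+:3](C)(C)[O-:5]`. N3 carries two methyl groups and O5, with a formal positive charge on N3 and a formal negative charge on O5. C2 carries N3, a hydrogen, the bromophenyl ring and a vinyl group, whose inner carbon is C9 and whose terminal methylene is C7.

B: And what has to change?

A: O5 and C7 are the two ends of the chain O5, N3, C2, C9, C7. C7-O5 forms, C2-N3 breaks, C9-C2 rises to a double bond and C7-C9 drops to a single bond. The whole step is `C[N+:3](C)([C@@H:2](c1ccc(Br)cc1)[CH:9]=[CH2:7])[O-:5]>>C[N:3](C)[O:5][CH2:7]/[CH:9]=[CH:2]\c1ccc(Br)cc1`.

B: Where is the fork, if both paths make and break the same bonds?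

A: In the configuration of the C9-C2 double bond. One path ends at the Z-alkene `CN(C)OC/C=C\c1ccc(Br)cc1`, the other at the E-alkene `CN(C)OC/C=C/c1ccc(Br)cc1`. I will call them the Z-alkene path and the E-alkene path.

B: What would one expect from the structures alone?

A: The forecaster reasoned that the aryl group on C2 would have to take one of two orientations at the transition state. It expected the group to be tucked toward the reacting ring and the two methyl groups on the way to the Z-alkene. The forecaster thought that this arrangement would carry an energy penalty. On the way to the E-alkene the group should point away from that ring and should stay conjugated with the developing double bond. The forecaster expected that the E-alkene path would have the clearly lower barrier. It also guessed a definite size for the gap, the one it judged usual for such a cis-trans difference. For the energies, the level is ωB97M-V/def2-TZVP//B3LYP-D3(BJ)/def2-SVP in the gas phase and the energies are given in electronic energy, unless something else is named; a barrier is counted from the reactant at its lowest located minimum. As for the order of the two barriers, the blind forecast that the E-alkene path would have the lower barrier holds: the barrier in electronic energy above the reactant at its lowest located minimum at ωB97M-V/def2-TZVP//B3LYP-D3(BJ)/def2-SVP in the gas phase on the E-alkene path, 15.3 kcal/mol, is lower than that on the Z-alkene path, 22.7 kcal/mol. The blind forecast of 3.0 kcal/mol for the gap by which the E-alkene path would lie below the other, both barriers taken in electronic energy above the reactant at its lowest located minimum at ωB97M-V/def2-TZVP//B3LYP-D3(BJ)/def2-SVP in the gas phase, came out 4.4 kcal/mol too small.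

B: What do the two transition states look like?

A: Take the Z-alkene path first. Its optimised saddle point shows lengths of 2.56 Å for C7-O5 and 2.11 Å for C2-N3 at the Z-alkene transition state. The saddle point of the E-alkene path shows lengths of 2.67 Å for C7-O5 and 1.99 Å for C2-N3 at the E-alkene transition state.

B: What is the verdict between the two paths?

A: In the calculation, the E-alkene path is favoured over the Z-alkene path, of the paths computed. The barrier in electronic energy above the reactant at its lowest located minimum at ωB97M-V/def2-TZVP//B3LYP-D3(BJ)/def2-SVP in the gas phase of the Z-alkene path lies 7.4 kcal/mol above that of the E-alkene path.

B: Bond orders next: by bond order is meant the Wiberg bond order in the IAO basis, at B3LYP-D3(BJ)/def2-SVP. How far have the bonds come at each saddle point?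

A: On average the two forming and breaking bonds stand at 33% of their change in bond order at the Z-alkene transition state. On average the two forming and breaking bonds stand at 25% of their change in bond order at the E-alkene transition state. The transition state is early in both paths.

B: And between the two changing bonds?

A: C2-N3 is further along than C7-O5 at the Z-alkene transition state, and C2-N3 is further along than C7-O5 at the E-alkene transition state. The synchronicity at the E-alkene transition state, 0.35, and that at the Z-alkene transition state, 0.36, are about the same.

B: What about the two products?

A: For these, the reaction energy in electronic energy between the separate, relaxed molecules of the two sides at ωB97M-V/def2-TZVP//B3LYP-D3(BJ)/def2-SVP in the gas phase on the Z-alkene path, -12.7 kcal/mol, is higher than that on the E-alkene path, -14.3 kcal/mol.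

B: And the energies at the level of the geometries?

A: Here the barrier in electronic energy above the reactant at its lowest located minimum at B3LYP-D3(BJ)/def2-SVP in the gas phase on the Z-alkene path, 11.1 kcal/mol, is higher than that on the E-alkene path, 6.2 kcal/mol.

B: How does the C2-N3 distance at the transition state go with the barrier in this pair?

A: In this pair the lower barrier in electronic energy above the reactant at its lowest located minimum at ωB97M-V/def2-TZVP//B3LYP-D3(BJ)/def2-SVP in the gas phase goes with the shorter C2-N3 distance at the transition state.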